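On seeing `CC/[CH:9]=[N+:7](/C)[CH2-:8].C/[CH:6]=[CH:5]\CC#N>>CC[C@@H:9]1[N:7](C)[CH2:8][C@@H:5](CC#N)[C@H:6]1C`, the forecaster reasoned that the alkene would come to this step unactivated. The step drawn here, read from left to right, is a 1,3-dipolar cycloaddition of an azomethine ylide to an alkene. Partner A is `[CH2-:8]/[N+:7](C)=[CH:9]\CC`, which bears N7, C8 and C9, and partner B is `C/[CH:6]=[CH:5]\CC#N`, which bears C5 and C6.

What do the structures show? C9 carries an ethyl group, N7 a methyl group, and C8 is a bare methylene end. On the other side C6 carries a methyl group and C5 a cyanomethyl group, so one methylene stands between C5 and the cyano group. Two bonds form, C9-C6 and C8-C5, and a ring of five atoms closes through C9, N7, C8, C5 and C6. C6-C5 drops to a single bond, and C9-N7 drops to a single bond as well.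

How high should the barrier be? The forecaster argued that the methylene would insulate the cyano group from the double bond. It reasoned that this group would offer no conjugative activation. Substituents on both alkene carbons should make the transition state harder to reach. The forecaster expected a further cost from the freedom lost when two molecules associate at standard concentration.

Which forming bond should be the shorter? The forecaster reasoned that C8-C5 would form more easily at the bare end C8. It expected C8-C5 to be the shorter forming bond at the transition state. It expected C9-C6 to be the longer, with an ethyl group on one end and a methyl group on the other.

Where on the path should the saddle point sit? The forecaster judged that the forming bonds would be intermediate in length. It concluded that the transition state would stand in a central position along the path.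

One convention covers the energies: the setting, unless another is named: free energy (low modes after Grimme, 1 M), ωB97M-V/def2-TZVP//B3LYP-D3(BJ)/def2-SVP, the gas phase, with a barrier measured from the separated molecules. Across the whole step the calculation finds a reaction energy that comes to -52.6 kcal/mol in free energy (low modes after Grimme, 1 M) between the separate, relaxed molecules of the two sides at ωB97M-V/def2-TZVP//B3LYP-D3(BJ)/def2-SVP in the gas phase. The path runs in one stage. The climb to the saddle point comes out as a 15.7 kcal/mol barrier in free energy (low modes after Grimme, 1 M) above the separated molecules at ωB97M-V/def2-TZVP//B3LYP-D3(BJ)/def2-SVP in the gas phase. The blind forecast of 27.0 kcal/mol for the barrier in free energy (low modes after Grimme, 1 M) above the separated molecules at ωB97M-V/def2-TZVP//B3LYP-D3(BJ)/def2-SVP in the gas phase was 11.3 kcal/mol too high.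

What does reaching the saddle point ask of each partner? The electronic distortion energy of partner A at B3LYP-D3(BJ)/def2-SVP in the gas phase, 8.5 kcal/mol, and that of partner B, 7.8 kcal/mol, are about the same. Against this stands an electronic interaction energy of -19.9 kcal/mol between the two distorted partners at the transition state at B3LYP-D3(BJ)/def2-SVP in the gas phase.

Now the geometry of the saddle point. The optimised structure has C9-C6 measuring 2.38 Å at the transition state; the forecast of 2.38 Å for C9-C6 was exactly right, which counts as a hit. The other new bond shows C8-C5 measuring 2.53 Å. For this second distance, the forecast of 2.20 Å for C8-C5 was 0.33 Å too short. The forecast that C8-C5 would be the shorter forming bond does not hold: it is the longer of the two at the transition state. The finished ring has C9-C6 measuring 1.55 Å at the product end of the path and C8-C5 measuring 1.53 Å.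

How far has the electronic change gone at that point? For this question, bond orders are Wiberg bond orders in the IAO basis and charges are IAO charges, at B3LYP-D3(BJ)/def2-SVP. Between the partners, partner A has given up 0.16 e of charge at the transition state, and partner B has taken up 0.16 e of charge at the transition state. The new bonds show a C9-C6 bond order of 0.28 at the transition state and a C8-C5 bond order of 0.25. Inside the partners the same structure has a C9-N7 bond order of 1.31, a C6-C5 bond order of 1.61 and a C8-N7 bond order of 1.33. C9-C6 and C8-C5 are about equally far along at the transition state. On average the two forming bonds stand at 25% of their change in bond order at the transition state. The blind forecast that the transition state would be central does not hold: the saddle point is early.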